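Look at what sits on the reacting atoms. In `CO/[CH:2]=[CH:3]/[CH:7]=[CH2:9]` a methoxy group stands on C2 at one end of the four-carbon chain, and C9 at the other end is a methylene end. In `CN(C)C(=O)[C:6]#[CH:1]` the dimethylamide group stands on C6 through its carbonyl carbon, and C1 carries a hydrogen. What do these two molecules make of each other? The reaction as drawn is `CO/[CH:2]=[CH:3]/[CH:7]=[CH2:9].CN(C)C(=O)[C:6]#[CH:1]>>CO[C@H:2]1[CH:3]=[CH:7][CH2:9][CH:1]=[C:6]1C(=O)N(C)C`. You can read the changes straight off it. Two bonds form, C9-C1 and C2-C6, and a ring of six carbons closes in the product. C3-C2 and C9-C7 drop to single bonds, C1-C6 drops from a triple to a double bond, and C7-C3 rises to a double bond.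

As drawn, from left to right, this step is a Diels-Alder reaction with an alkyne as the dienophile. Turning an acyl group about its bond to the alkyne carbon can give more than one saddle point, and only one of them is given here, so its barrier is not shown to be the lowest; a check of eight reactions of amide, aldehyde, trifluoromethyl ketone and diester alkynes (b3lyp-d3bj with def2-svp, up to five starts each) found two to four, the two lowest about the same in height on six, close on two.

What can you foresee from the structures alone? The forecaster reasoned that the cost of bringing the diene into its cisoid shape would be folded into the barrier. It reasoned that a methoxy donor on C2 and an amide acceptor on C6 should form a matched pair, and that the pair should lower the barrier below that of an unsubstituted diene with an unsubstituted alkyne. It judged that an amide would activate less than an ester or a ketone, and that bending the linear triple bond would cost something as well. For the reaction energy, the forecaster reasoned that two pi bonds would be traded for two sigma bonds in a six-membered ring. It expected the alkyne to release more energy than a comparable alkene would. It thought the lost conjugation of the diene and the methoxy group would offset part of that. It expected a downhill step.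

How high is the climb? Fix your terms now: unless the sentence names something else, read every energy as electronic energy at ωB97M-V/def2-TZVP on geometries from B3LYP-D3(BJ)/def2-SVP in the gas phase and every barrier as measured from the separated molecules. The calculation gives a 16.6 kcal/mol barrier at ωB97M-V/def2-TZVP//B3LYP-D3(BJ)/def2-SVP in the gas phase, in electronic energy, above the separated molecules. The blind forecast of 19.0 kcal/mol for the barrier in electronic energy above the separated molecules at ωB97M-V/def2-TZVP//B3LYP-D3(BJ)/def2-SVP in the gas phase came out 2.4 kcal/mol too high.

Is that the one number to quote? Go through the kinds of energy in turn. Zero-point energy is the vibrational energy that a molecule keeps even in its lowest vibrational level. With that term you reach an 18.0 kcal/mol barrier at ωB97M-V/def2-TZVP//B3LYP-D3(BJ)/def2-SVP in the gas phase, in electronic energy with zero-point energy, above the separated molecules. Next comes enthalpy, with a 17.3 kcal/mol barrier at ωB97M-V/def2-TZVP//B3LYP-D3(BJ)/def2-SVP in the gas phase, in enthalpy, above the separated molecules. Free energy then brings a 31.5 kcal/mol barrier at ωB97M-V/def2-TZVP//B3LYP-D3(BJ)/def2-SVP in the gas phase, in free energy (harmonic, 1 atm), above the separated molecules. Treat the low modes after Grimme and you have a 32.2 kcal/mol barrier at ωB97M-V/def2-TZVP//B3LYP-D3(BJ)/def2-SVP in the gas phase, in free energy (low modes after Grimme, 1 atm), above the separated molecules. Change the standard state and the harmonic treatment gives a 29.6 kcal/mol barrier at ωB97M-V/def2-TZVP//B3LYP-D3(BJ)/def2-SVP in the gas phase, in free energy (harmonic, 1 M), above the separated molecules. The same standard state with Grimme's low modes gives a 30.3 kcal/mol barrier at ωB97M-V/def2-TZVP//B3LYP-D3(BJ)/def2-SVP in the gas phase, in free energy (low modes after Grimme, 1 M), above the separated molecules.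

From where do you count? Every barrier so far starts from the separated molecules. Now take the complex of the two partners as the zero, and you find a 20.6 kcal/mol barrier at ωB97M-V/def2-TZVP//B3LYP-D3(BJ)/def2-SVP in the gas phase, in electronic energy, above the complex of the two partners. In free energy the same zero carries a 24.5 kcal/mol barrier at ωB97M-V/def2-TZVP//B3LYP-D3(BJ)/def2-SVP in the gas phase, in free energy (harmonic, 1 M), above the complex of the two partners. How far apart do the two zeros lie? Counted from the complex of the two partners the barrier in electronic energy at B3LYP-D3(BJ)/def2-SVP in the gas phase is 6.1 kcal/mol higher than counted from the separated molecules. The depth of the complex is no sharp number here: in a double-zeta basis close partners borrow each other's basis functions, and that lowers both the complex and the transition state by a few kcal/mol against the separated molecules.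

Where does the step lead? The step has a reaction energy of -56.0 kcal/mol at ωB97M-V/def2-TZVP//B3LYP-D3(BJ)/def2-SVP in the gas phase, in electronic energy, between the minima at the two ends of the path. You also meet a reaction energy of -54.6 kcal/mol at B3LYP-D3(BJ)/def2-SVP in the gas phase, in electronic energy, between the minima at the two ends of the path. The calculation finds a reaction energy of -60.3 kcal/mol at ωB97M-V/def2-TZVP//B3LYP-D3(BJ)/def2-SVP in the gas phase, in electronic energy, between the separate, relaxed molecules of the two sides. The blind forecast of -54.0 kcal/mol for the reaction energy in electronic energy between the separate, relaxed molecules of the two sides at ωB97M-V/def2-TZVP//B3LYP-D3(BJ)/def2-SVP in the gas phase came out 6.3 kcal/mol too high.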